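How far has the new bond between the two methylene ends come when this ring closure reaches its saddle point? The step as drawn is `CO[C:5](=[CH2:6])[CH-:9][N+:1](c1ccc(Cl)cc1)=[CH2:3]>>CO[C:5]1=[CH:9][N:1](c2ccc(Cl)cc2)[CH2:3][CH2:6]1`. As drawn, from left to right, this step is a 1,5-electrocyclisation of a C-vinyl azomethine ylide.

The chain runs from the methylene carbon C6 through C5, which bears a methoxy group, to C9, and on through N1, which bears a para-chlorophenyl group, to the methylene carbon C3. N1 carries a formal positive charge and C9 a formal negative one; the product as drawn carries neither. Joining C3 to C6 closes a five-membered ring, and C3-C6 is the one bond drawn as new. In the same step, C5-C6 drops to a single bond, N1-C3 drops to a single bond, and C9-C5 rises to a double bond. Neither methylene end bears a substituent. How long is C3-C6 at the saddle point, and where do the bonds of the chain stand there?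

The optimised structure has C3-C6 measuring 2.52 Å at the transition state, against C3-C6 measuring 1.55 Å at the product end of the path. Charges are IAO charges and bond orders are Wiberg bond orders in the IAO basis, at B3LYP-D3(BJ)/def2-SVP. The forming bond shows a C3-C6 bond order of 0.39 at the transition state, and C3-C6 has made 29% of its change in bond order. Along the chain, the calculation has a C9-C5 bond order of 1.40, an N1-C3 bond order of 1.30 and a C5-C6 bond order of 1.41. Where between reactant and product does this structure lie? This is an early transition state, and the path has a single stage.

Do the two carbons that must join differ in what happens to their charge? The path opens with C3 with a charge of -0.34 e at the reactant end of the path and C6 with a charge of -0.39 e. Next come C3 with a charge of -0.25 e at the transition state and C6 with a charge of -0.38 e.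

How high is the climb, and where does the step end? What follows is electronic energy at ωB97X-D/def2-SVP on geometries from B3LYP-D3(BJ)/def2-SVP in the gas phase, with each barrier counted from the reactant at its lowest located minimum, wherever nothing else is named. The climb comes out as a barrier of 9.9 kcal/mol in electronic energy above the reactant at its lowest located minimum at ωB97X-D/def2-SVP//B3LYP-D3(BJ)/def2-SVP in the gas phase. The step closes with a -50.0 kcal/mol reaction energy in electronic energy between the reactant and the product, each at its lowest located minimum at ωB97X-D/def2-SVP//B3LYP-D3(BJ)/def2-SVP in the gas phase.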